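In the step `CC/[CH:5]=[N+:9](/C)[O-:7].CO[C:4]#[C:6]C>>CC[C@H:5]1[N:9](C)[O:7][C:4](OC)=[C:6]1C`, C5 carries an ethyl group and a hydrogen and is doubly bonded to N9. N9 carries a methyl group and O7, with a formal positive charge on N9 and a formal negative charge on O7. In the second molecule a triple bond joins C4 and C6; C4 carries a methoxy group and C6 a methyl group. As drawn, from left to right, this step is a 1,3-dipolar cycloaddition of a nitrone to an alkyne. Two bonds form, C5-C6 and O7-C4, so the carbon with the ethyl group becomes bonded to the alkyne carbon with the methyl group, and the oxygen to the alkyne carbon with the methoxy group. C5-N9 drops to a single bond. The link between C4 and C6 is a double bond in the product, and the formal charges are gone. The product holds a five-membered ring of C5, N9, O7, C4 and C6, with the methoxy group still on C4 and the methyl group on C6. At the saddle point, the reacting atoms form a ring of five atoms.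

How high is the barrier to this step? How far does that number differ from level to level, and what does the reaction energy come to at each level? The saddle point and the minima on both sides were optimised at B3LYP-D3(BJ)/def2-SVP, in the gas phase; every other level here is a single point on those structures. The setting, unless another is named: electronic energy, B3LYP-D3(BJ)/def2-SVP, the gas phase, with a barrier measured from the separated molecules. The optimised saddle point gives an 8.5 kcal/mol barrier above the separated molecules, in electronic energy at B3LYP-D3(BJ)/def2-SVP in the gas phase. The first single point brings a 15.8 kcal/mol barrier above the separated molecules, in electronic energy at B3LYP/6-31G(d)//B3LYP-D3(BJ)/def2-SVP in the gas phase. The second single point brings a 13.3 kcal/mol barrier above the separated molecules, in electronic energy at B3LYP-D3(BJ)/def2-TZVP//B3LYP-D3(BJ)/def2-SVP in the gas phase.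

Now the two ends of the step. The optimised minima give a -56.7 kcal/mol reaction energy between the separate, relaxed molecules of the two sides, in electronic energy at B3LYP-D3(BJ)/def2-SVP in the gas phase. The first single point on these minima brings a -50.5 kcal/mol reaction energy between the separate, relaxed molecules of the two sides, in electronic energy at B3LYP/6-31G(d)//B3LYP-D3(BJ)/def2-SVP in the gas phase. The second brings a -49.1 kcal/mol reaction energy between the separate, relaxed molecules of the two sides, in electronic energy at B3LYP-D3(BJ)/def2-TZVP//B3LYP-D3(BJ)/def2-SVP in the gas phase.

What separates each barrier from the one at the level of the optimisation? From B3LYP-D3(BJ)/def2-SVP to B3LYP/6-31G(d)//B3LYP-D3(BJ)/def2-SVP the barrier, counted from the separated molecules, rises by 7.3 kcal/mol; both barriers are in electronic energy in the gas phase. For the second single point, from B3LYP-D3(BJ)/def2-SVP to B3LYP-D3(BJ)/def2-TZVP//B3LYP-D3(BJ)/def2-SVP the barrier, counted from the separated molecules, rises by 4.8 kcal/mol; both barriers are in electronic energy in the gas phase.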